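`C[C:6](=O)/[C:9](N)=[C:4](/C)[OH:7]`

Student: What happens to the barrier and to the transition state when the methyl group on C6 is replaced by an amino group?

Begin with what both reactions share. Each reactant has a double bond between C9 and C4; C9 carries an amino group and the carbonyl carbon C6, and C4 carries a methyl group and the hydroxyl oxygen O7. In both, C6-O7 forms, the bond between C9 and C6 breaks, and C4-O7 breaks. The four atoms C6, C9, C4 and O7 make up the ring of the transition state, and one product in both is the alkyne `CC#CN`.

Now the one change. The methyl member is `C[C:6](=O)/[C:9](N)=[C:4](/C)[OH:7]>>C[C:4]#[C:9]N.C[C:6](=O)[OH:7]`, with `CC(=O)O` as the second product. The amino member is `C/[C:4]([OH:7])=[C:9](\N)[C:6](N)=O>>C[C:4]#[C:9]N.N[C:6](=O)[OH:7]`, with `N[C:6](=O)[OH:7]` as the second product. The varied group sits directly on C6, an atom that takes on one bond and gives up another. How high is each barrier? How far has each bond at C6 come at the saddle point? Where does each step end in energy?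

A word on the energies: unless something else is named, an energy here is an electronic energy at B3LYP-D3/TZVP in the gas phase, and a barrier is counted from the reactant as the data set optimised it on its own. The energies are the RGD1 data set's own, at B3LYP-D3/TZVP; the set assigned each saddle point to its reaction with a trained classifier and reports no path followed from any of them at a DFT level; bond orders and charges are ours, at B3LYP-D3(BJ)/def2-SVP on the data set's geometries. The calculation gives this for the barrier: going from the methyl member to the amino member raises the barrier in electronic energy at B3LYP-D3/TZVP in the gas phase (above the reactant as the data set optimised it on its own) by 13.1 kcal/mol, from 79.9 kcal/mol to 93.0 kcal/mol.

For the saddle points, the bond orders are of Wiberg's kind, in the IAO basis, at B3LYP-D3(BJ)/def2-SVP on the data set's geometries. The group stands on C6. The new bond to oxygen is the one to ask about now: the share of its change in bond order that C6-O7 has made at the transition state of the methyl member, 62%, and that at the transition state of the amino member, 64%, are about the same. In length, C6-O7 at the transition state of the methyl member, 1.58 Å, and that bond at the transition state of the amino member, 1.57 Å, are about the same. Then the carbon-carbon bond that C6 gives up: the share of its change in bond order that C9-C6 has made at the transition state of the methyl member, 38%, and the share of its change in bond order that C6-C9 has made at the transition state of the amino member, 40%, are about the same, and C9-C6 at the transition state of the methyl member, 1.71 Å, and C6-C9 at the transition state of the amino member, 1.73 Å, are about the same. Within each member, C6-O7 is further along than C9-C6 at the transition state of the methyl member, and C6-O7 is further along than C6-C9 at the transition state of the amino member.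

The remaining bond, C4-O7, lies one atom away from the varied group. The calculation finds that the share of its change in bond order that C4-O7 has made at the transition state of the methyl member, 73%, and that at the transition state of the amino member, 74%, are about the same, and that C4-O7 at the transition state of the methyl member, 2.07 Å, and that bond at the transition state of the amino member, 2.09 Å, are about the same. Set against the carbon-carbon bond, C4-O7 is further along than C9-C6 at the transition state of the methyl member, and at the transition state of the amino member, C4-O7 is further along than C6-C9. On the position of the saddle point, the transition state is central in both members.

What about the products' side? The calculation finds that the reaction energy in electronic energy at B3LYP-D3/TZVP in the gas phase (between the molecules of the two sides, each as the data set optimised it on its own) for the methyl member, 38.2 kcal/mol, is lower than that for the amino member, 46.9 kcal/mol.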